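In the reaction as drawn, `N1(CCCCC1)CC(Nc1[cH:9][cH:5]c2c(c(Nc3cc(ccc3)Br)ncn2)c1)=O.[CH3:2]>>C(C(=O)N[C]1[C@@H:9]([CH3:2])[CH:5]=c2c(c(ncn2)Nc2cc(Br)ccc2)=C1)N1CCCCC1`, the reacting ring carbon C9 bears one hydrogen and has two ring neighbours. One is C5, which also bears one hydrogen. The other is the ring carbon that carries the nitrogen of the amide side chain, and that chain runs on through a methylene group to a piperidine ring. The second ring of the fused pair is a pyrimidine ring, and it carries the nitrogen of the bromophenylamino group. The incoming carbon, C2, is the centre of the methyl radical.

What happens here is an addition of a small carbon radical to a carbon of a six-membered aromatic ring.

One bond forms, C9-C2, and no bond breaks as drawn. C9-C5 falls to a single bond. In the product, C9 bears a hydrogen and the methyl group, and the unpaired electron is drawn on the ring carbon that holds the amide nitrogen. The drawing leaves two matters open. How long is the forming bond at the saddle point, and how much has the ring bond beside it stretched there?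

The optimised structures give C9-C2 at 2.19 Å in the transition state, set beside C9-C2 measuring 1.55 Å at the end of the path. The ring bond appears as C9-C5 measuring 1.36 Å at the path's start, C9-C5 measuring 1.39 Å in the transition state and C9-C5 measuring 1.49 Å at the path's end.

How large is the barrier, and where does the step finish in energy? The measure is gas-phase free energy (298 K, 1 atm, low modes after Grimme), from the separated molecules. Both energies and geometries come from the neural network potential OrbMol v2. For the addition at C9, the calculation returns a barrier of 17.8 kcal/mol. The two sides of the step are separated by a -6.3 kcal/mol reaction energy, between the isolated, relaxed molecules of the two sides. The barrier is that of a single starting conformer. The potential approximates ωB97M-V in def2-TZVPD. A fit to DFT on steps of this kind raised the energy of the separated reactants by four tenths of a kcal/mol.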